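Which bonds have to be made and which broken in `COC(OC)[CH2:2][C:9][N:1](C)C>>COC(OC)/[CH:2]=[CH:9]/[N:1](C)C`? As drawn, from left to right, this step is a 1,2-shift of hydrogen in a singlet carbene. H2-C9 has to form and H2-C2 has to break, and you can read both off the two structures.

Now look at the left-hand side with me. What is this molecule? Begin at the end of the chain, with a carbon that carries two methoxy groups and one hydrogen. That carbon is joined to C2, a methylene carbon, and the two hydrogens of C2 are H2 and one unlabelled partner. C2 is joined in turn to C9. What does C9 carry? Count its neighbours: C2 on one side, N1 on the other, and no hydrogen at all. That gives C9 two bonds as drawn, and it is the carbene carbon. N1 is the nitrogen of a dimethylamino group: it bears two methyl groups besides C9, and it has no hydrogen of its own.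

Where does H2 begin and where does it end up? It begins on C2 and ends up on C9, the neighbouring atom. No other atom takes part in a bond that is made or broken, and the methoxy groups and the methyl groups on N1 are drawn alike on both sides of the arrow. No atom enters and none leaves.

What is new on the right? C2-C9 rises to a double bond. C9 now bears the former H2 and N1, and C2 bears its one remaining hydrogen and the carbon with the methoxy groups.

Both barriers are electronic energies in the gas phase, counted from the reactant at its lowest located minimum, on geometries from B3LYP-D3(BJ)/def2-SVP. From B3LYP/def2-SVP to B3LYP-D3(BJ)/def2-SVP this step's barrier goes from 30.2 kcal/mol to 30.4 kcal/mol: by +0.2 kcal/mol. In its class, 117 steps computed alike, the same change comes to +0.3 kcal/mol in the median and to between 0.0 kcal/mol and +1.3 kcal/mol in eight of ten: this step lies inside that span. The class's median move, +0.3 kcal/mol, is small: what counts on a next step of this class computed alike is the allowance: the barrier at B3LYP/def2-SVP with the median added came within 1.0 kcal/mol of the barrier at B3LYP-D3(BJ)/def2-SVP in eight of ten or more of these steps. This step's own sum, 30.5 kcal/mol, misses its barrier at B3LYP-D3(BJ)/def2-SVP by 0.1 kcal/mol: within the allowance; with nothing added the two barriers lie 0.2 kcal/mol apart; this step is itself among the 117 steps counted.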